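Question: for the cycloaddition `CC[C:7]#[N+:9][O-:2].O=C[C:4](Cl)=[CH2:3]>>CC[C:7]1=[N:9][O:2][CH2:3][C@@:4]1(Cl)C=O`, what would somebody forecast from the structures alone for the barrier, the lengths of the two new bonds and the position of the transition state, and what does the calculation give for each?

The forecaster could see the two drawn reactants, the drawn product, the list of bonds that change and the method to be used. It could see no energy, no geometry and no charge. To name the molecules: partner A is `CC[C:7]#[N+:9][O-:2]`, which bears O2, C7 and N9, and partner B is `[CH2:3]=[C:4](Cl)C=O`, which bears C3 and C4. In the drawing, C7 carries an ethyl group and is triply bonded to N9, which bears a formal positive charge, and O2 bears a formal negative charge. On the other molecule, C4 carries the chlorine atom and the aldehyde group, while C3 is a methylene end. C7-C4 forms and O2-C3 forms, so the product holds a ring of five atoms made of C7, N9, O2, C3 and C4. In that ring C4-C3 drops to a single bond and C7-N9 drops to a double bond.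

The forecaster reasoned that the chlorine and the aldehyde group on C4 pull electrons out of the alkene, and it reasoned that C3 should then be the carbon most open to attack. It thought the oxygen end of the three-atom unit to be the end that gives electrons. O2 should therefore come close to C3, in the forecaster's view. C7, it argued, would have to approach a carbon already occupied by two groups, so that C7-C4 was expected to be the longer of the two distances. For the energy, the forecaster reasoned that the aldehyde group would help the addition and that the substitution at C4 would work against it. For the position, the forecaster pictured a ring about midway in its making, with the bonds of both molecules only partly reorganised, and so it expected a central transition state.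

Now the optimised saddle point. Its reacting atoms form a ring of five atoms, with the aldehyde carbonyl group s-trans to the reacting C4-C3 double bond, and the saddle point has a single imaginary frequency of 443i cm-1. The carbon-carbon contact comes out with C7-C4 measuring 2.23 Å at the transition state. The forecast of 2.38 Å for C7-C4 is 0.15 Å longer than the calculated value and counts as a hit. The oxygen-carbon contact has O2-C3 measuring 2.06 Å. On this distance, the forecast of 2.08 Å for O2-C3 is 0.02 Å longer than the calculated value and counts as a hit. For scale, the finished ring shows C7-C4 measuring 1.52 Å at the product end of the path and O2-C3 measuring 1.44 Å.

How far have the bonds come? A word on the measures: charges are IAO charges and bond orders are Wiberg bond orders in the IAO basis, at B3LYP-D3(BJ)/def2-SVP. By these measures C7-C4 has made 28% of its change in bond order at the transition state, and O2-C3 has made 37% of its change in bond order. Over both, the two forming bonds have made 33% of their change in bond order on average. The old bonds can be asked too: the saddle point has a bond order of 2.13 for C7-N9 and a bond order of 1.48 for C4-C3. As to the course of the changes, along the path the bonds change in one stage. That brings the answer to the position on the path: the blind forecast that the transition state would be central does not hold: the saddle point is early.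

The flow of charge between the molecules is the next item: partner A has given up 0.08 e of charge at the transition state.

The energies remain, and their convention has to be fixed: unless something else is named, an energy here is an electronic energy at ωB97M-V/def2-TZVP on geometries from B3LYP-D3(BJ)/def2-SVP in the gas phase, and a barrier is counted from the complex of the two partners. The product side of the path lies at a reaction energy in electronic energy between the minima at the two ends of the path at ωB97M-V/def2-TZVP//B3LYP-D3(BJ)/def2-SVP in the gas phase that comes to -34.5 kcal/mol. The cost of reaching the saddle point can be split between the two molecules: the 21.4 kcal/mol of electronic energy to distort partner A, the 6.7 kcal/mol of electronic energy to distort partner B and the electronic interaction energy of -23.0 kcal/mol between them add up to the barrier of 5.1 kcal/mol in electronic energy above the separated molecules at B3LYP-D3(BJ)/def2-SVP in the gas phase. The height asked for in the question is a 16.8 kcal/mol barrier in electronic energy above the complex of the two partners at ωB97M-V/def2-TZVP//B3LYP-D3(BJ)/def2-SVP in the gas phase. The blind forecast of 14.0 kcal/mol for the barrier in electronic energy above the complex of the two partners at ωB97M-V/def2-TZVP//B3LYP-D3(BJ)/def2-SVP in the gas phase lies 2.8 kcal/mol under the calculated value.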